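A: Two bonds break in `COC(=O)[C:7]1=[C:6](C)[CH2:5][C:1](=O)[O:8][CH2:9]1>>COC(=O)[C:7]([C:6](C)=[CH2:5])=[CH2:9].O=[C:1]=[O:8]`: C5-C1 and C9-O8.

B: And the atoms that stay joined?

A: C5-C6 rises to a double bond, C7-C9 rises to a double bond, and O8-C1 rises to a double bond. C6-C7 drops to a single bond.

B: Read me the ring.

A: It has six atoms: C1, C5, C6, C7, C9 and O8. C1 carries a carbonyl oxygen outside the ring and is joined to O8, and O8 is joined to the methylene C9. C9 is joined to C7, which bears the ester group. C7 is double-bonded to C6, which bears the methyl group. C6 is joined to the methylene C5, and C5 is joined to C1.

B: What leaves, and what remains?

A: C1 leaves with both its oxygens, as `O=C=O`. What remains is the open chain `C=C(C)C(=C)C(=O)OC`, a diene.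

B: Which atoms are the methylene ends of that diene?

A: C5 and C9. C5 stands on C6 and C9 stands on C7.

B: And the ester group and the methyl group?

A: Neither takes part in the bonds named so far. The ester group stays on C7 and the methyl group stays on C6.

The step drawn here, read from left to right, is a retro-hetero-Diels-Alder loss of carbon dioxide from a 3,6-dihydro-2-pyranone to a diene.

B: Three things are open, then. Where on the path does the transition state lie? How high is it? And do C5-C1 and C9-O8 change together, or one after the other?

A: For the heights along the path: what follows is electronic energy at B3LYP-D3(BJ)/def2-SVP in the gas phase wherever nothing else is named, with each barrier counted from the minimum at the reactant end of the path. For the bonds, bond orders are Wiberg bond orders in the IAO basis.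

B: Take C5-C1 and C9-O8 on the climb. Where do the atoms stand?

A: In the calculation, 4% into the stretch of the path in which the bonds change, the electronic energy at B3LYP-D3(BJ)/def2-SVP in the gas phase stands at 13.0 kcal/mol above the minimum at the reactant end of the path; C5-C1 is 1.54 Å long (bond order 0.93), C9-O8 is 1.62 Å long (0.84).

B: Now the top of the climb. Where is it?

A: The transition state lies at 53% of the stretch of the path in which the bonds change, and judged by how far the bond changes have come, the transition state is central.

B: And the two bonds at that point?

A: 53% into the stretch of the path in which the bonds change, the electronic energy at B3LYP-D3(BJ)/def2-SVP in the gas phase stands at 39.7 kcal/mol above the minimum at the reactant end of the path; C5-C1 is 1.82 Å long (bond order 0.56), C9-O8 is 2.16 Å long (0.28).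

B: What does the barrier come to?

A: The climb comes out as a 39.7 kcal/mol barrier in electronic energy above the minimum at the reactant end of the path at B3LYP-D3(BJ)/def2-SVP in the gas phase. Beside it stands a 44.1 kcal/mol barrier in electronic energy above the minimum at the reactant end of the path at ωB97M-V/def2-TZVP//B3LYP-D3(BJ)/def2-SVP in the gas phase.

B: Now the sequence. Together, or one after the other?

A: Along the path C9-O8 changes before C5-C1, and at the transition state, C9-O8 is further along than C5-C1.

B: Where along the stretch does each bond reach its midpoint?

A: C9-O8 is half changed at 41% of the stretch of the path in which the bonds change, and C5-C1 is half changed at 58% of that stretch.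

B: Is there an intermediate on the way?

A: The path runs in one stage.

B: Then look at the two bonds once more, on the far side of the climb.

A: On the computed path, 98% into the stretch of the path in which the bonds change, the electronic energy at B3LYP-D3(BJ)/def2-SVP in the gas phase stands at 21.1 kcal/mol above the minimum at the reactant end of the path; C5-C1 is 2.37 Å long (bond order 0.09), C9-O8 is 2.45 Å long (0.03). At 98% of that stretch the path is not yet at its end: the energy there lies 17.8 kcal/mol above the minimum at the product end of the path. The calculation has a reaction energy in electronic energy between the minima at the two ends of the path at B3LYP-D3(BJ)/def2-SVP in the gas phase that comes to 3.3 kcal/mol.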